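`[CH:5]#[N+:6][NH-:7].COC[CH:1]=[CH2:9]`

Five atoms, C5, N6, N7, C1 and C9, form the ring of reacting atoms at the saddle point of this step: `[CH:5]#[N+:6][NH-:7].COC[CH:1]=[CH2:9]>>COC[C@H:1]1[NH:7][N:6]=[CH:5][CH2:9]1`. As drawn, from left to right, this step is a 1,3-dipolar cycloaddition of a nitrile imine to an alkene. The left-hand molecule is a chain of three heavy atoms. Its end carbon C5 carries one hydrogen and is joined by a triple bond to N6, which bears a formal positive charge and no hydrogen. A single bond joins N6 to N7, which carries one hydrogen and a formal negative charge, and the two charges leave the molecule neutral overall. The right-hand molecule is allyl methyl ether, a three-carbon chain with a methoxy group on its saturated end. Its double bond joins C1 and C9. C9 is a methylene end with two hydrogens, and C1 carries one hydrogen and the methoxymethyl group. None of the atoms of that group takes part in the bonds that change. The two ends of the three-atom chain, C5 and N7, are the atoms that gain new partners. Two bonds form between the molecules: C5-C9 joins the end carbon of the chain to the methylene end, and N7-C1 joins the negatively charged nitrogen to the carbon with the methoxymethyl group. The alkene bond C9-C1 drops to a single bond, and C5-N6 is drawn as a double bond in the product in place of the triple bond. Nothing breaks away, and every hydrogen stays on the atom that carried it. The product is one neutral molecule with a new five-membered ring of three carbons and two adjacent nitrogens; the formal charges are gone, and C1, now bonded to N7, is a stereocentre drawn in one configuration. Counted from the separated molecules; in this class two molecules meet at the saddle point; all at B3LYP-D3(BJ)/def2-SVP, geometries and harmonic frequencies too, as ideal gases at 298.15 K and 1 atm each. Added here are the changes in zero-point energy and thermal enthalpy and the entropy term, which is minus the temperature times the change in entropy. This reaction's barrier: 3.8 kcal/mol in electronic energy, 16.9 kcal/mol in free energy; the correction is +13.1 kcal/mol. By itself the entropy term is +12.2 kcal/mol: two molecules that moved freely are one unit at the saddle point, and that motion is now vibration. Four in five of 176 counted reactions of the class show a correction from +12.5 kcal/mol to +14.3 kcal/mol, median +13.2 kcal/mol; here it lies inside that range. Adding 13.2 kcal/mol to the electronic barrier of each of these reactions gave the one in free energy to within 1.1 kcal/mol in at least four cases in five: the margin to keep. Here: 3.8 kcal/mol plus 13.2 kcal/mol makes 17.0 kcal/mol, against 16.9 kcal/mol computed: 0.1 kcal/mol apart, inside the margin.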